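The first thought on seeing these structures goes to the new five-membered ring: `[CH2:1]=[N+:9]=[N-:3].CC[N:5]=[C:7]=[S:2]>>CC/[N:5]=[C:7]1\[N:3]=[N:9][CH2:1][S:2]1`. The step drawn here, read from left to right, is a 1,3-dipolar cycloaddition of a diazo compound to an isothiocyanate. This way round at the carbon-sulfur double bond is computed here as a rival to the others; whether partners of these two kinds take it in an experiment is not said here. Partner A is `[CH2:1]=[N+:9]=[N-:3]`, which bears C1, N3 and N9, and partner B is `CC[N:5]=[C:7]=[S:2]`, which bears S2, N5 and C7.

Partner A is a chain of C1, N9 and N3, drawn with a positive formal charge on N9 and a negative one on N3. In partner B, C7 stands between N5 and S2 with a double bond to each, and the ethyl group sits on N5. The ring of the product runs from C1 through S2, C7, N3 and N9 back to C1, and N5 stays outside it on C7. C1-S2 and N3-C7 are the two new bonds. C1-N9 drops to a single bond, and S2-C7 drops to a single bond.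

The forecaster reasoned that the dipole of partner A would add across the carbon-sulfur double bond of partner B. The forecaster judged C7 to be the electrophilic site and N3 to be the negative end of the dipole, so it expected N3-C7 to be the more advanced contact at the saddle point. The forecaster pictured C1-S2 as a contact to a large and soft sulfur; it expected that bond to lag behind and to stay long because such bonds are long even in the product. The forecaster reasoned that a strongly downhill step to a stable heterocycle should bring the saddle point early, with both bonds still long. The carbon-sulfur bond of partner B should be a good dipolarophile, and partner A should be a reactive dipole with a small distortion penalty. The forecaster expected both features to ease the climb, and it reasoned that the weakly bound complex would add to the height counted from it.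

In the calculation, the path has a single stage, and the saddle point has a single imaginary frequency of 485i cm-1. For the carbon-sulfur contact, the optimised structures have C1-S2 measuring 2.38 Å at the transition state and C1-S2 measuring 1.82 Å at the product end of the path. The blind forecast of 2.45 Å for C1-S2 at the transition state is 0.07 Å longer than the calculated value and counts as a hit. The nitrogen-carbon contact of the ring comes next, with N3-C7 measuring 2.13 Å and then N3-C7 measuring 1.46 Å at the product end of the path. The blind forecast of 2.12 Å for N3-C7 at the transition state is 0.01 Å shorter than the calculated value and counts as a hit. Of the stretching of the two forming bonds in the imaginary mode, C1-S2 makes up 43%. Of the stretching of the two forming bonds in the imaginary mode, N3-C7 makes up 57%.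

How far the bonds have come is a question for the bond orders, and bond orders are Wiberg bond orders in the IAO basis and charges are IAO charges, at B3LYP-D3(BJ)/def2-SVP. The saddle point carries a bond order of 0.41 for C1-S2 at the transition state and a bond order of 0.35 for N3-C7. Within partner A the calculation has a bond order of 1.33 for C1-N9 and a bond order of 2.18 for N9-N3. Within partner B it has a bond order of 1.49 for S2-C7 and a bond order of 1.98 for N5-C7. Expressed as progress, C1-S2 has covered 42% of the way to its product bond order, and N3-C7 has covered 35% of the way to its product bond order. The blind forecast that N3-C7 would lead and C1-S2 lag behind does not hold: by these bond orders, C1-S2 is ahead. The two forming bonds have made 38% of their change in bond order on average. The blind forecast that the transition state would be early holds: the saddle point is early.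

Between the two molecules, partner A has given up 0.09 e of charge at the transition state, and partner B has taken up 0.09 e of charge at the transition state. C1 carries -0.41 e on C1 at the reactant end of the path and -0.23 e on C1 at the transition state. S2 carries -0.11 e on S2 at the reactant end of the path and 0.00 e on S2 at the transition state.

What remains is the height of the climb. The level is ωB97M-V/def2-TZVP//B3LYP-D3(BJ)/def2-SVP in the gas phase and the energies are given in electronic energy, unless something else is named; a barrier is counted from the complex of the two partners. The calculation places a -14.2 kcal/mol reaction energy in electronic energy between the minima at the two ends of the path at ωB97M-V/def2-TZVP//B3LYP-D3(BJ)/def2-SVP in the gas phase on this step. On the geometries optimised at B3LYP-D3(BJ)/def2-SVP, the saddle point's and those of the minima on both sides, the barrier in electronic energy above the complex of the two partners in the gas phase comes to 27.8 kcal/mol at B3LYP-D3(BJ)/def2-SVP, 27.4 kcal/mol at B3LYP-D3(BJ)/def2-TZVP, 28.9 kcal/mol at M06-2X/6-311+G(d,p), 29.5 kcal/mol at ωB97X-D/6-311+G(d,p) and 28.8 kcal/mol at ωB97M-V/def2-TZVP. The blind forecast of 14.0 kcal/mol for the barrier in electronic energy above the complex of the two partners at ωB97M-V/def2-TZVP//B3LYP-D3(BJ)/def2-SVP in the gas phase lies 14.8 kcal/mol under the calculated value.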